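`F[C:4]([CH:9]=[CH2:2])=[CH2:7].O=C1C=CC(=O)[CH:3]=[C:5]1Cl`

What happens to the barrier of this ring closure when the group on C4 of the diene is changed from fluoro to bromo? The two reactions are `F[C:4]([CH:9]=[CH2:2])=[CH2:7].O=C1C=CC(=O)[CH:3]=[C:5]1Cl>>O=C1C=CC(=O)[C@H:3]2[CH2:7][C:4](F)=[CH:9][CH2:2][C@@:5]12Cl` and `Br[C:4]([CH:9]=[CH2:2])=[CH2:7].O=C1C=CC(=O)[CH:3]=[C:5]1Cl>>O=C1C=CC(=O)[C@H:3]2[CH2:7][C:4](Br)=[CH:9][CH2:2][C@@:5]12Cl`. The partner, `O=C1C=CC(=O)C(Cl)=C1`, stays untouched, and only the diene differs: `C=CC(=C)F` against `C=CC(=C)Br`.

Reading the structures: two bonds form, C7-C3 and C2-C5, and C5 is the ring carbon carrying chlorine. C9-C4 rises to a double bond, C4-C7 and C2-C9 drop to single bonds, and C5-C3 drops to a single bond. The varied group stands on C4, which takes part in neither forming bond. But C4 is bonded directly to C7, one of the two diene atoms that gain a bond, while C2 sits at the other end of the diene, with C9 between it and C4. The reacting atoms form a ring of six atoms, and the transition state is endo in each member.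

Open questions: how high is each barrier, does anything differ at C7, and where does each reaction end?

For the energies, energies are given in electronic energy at ωB97M-V/def2-TZVP//B3LYP-D3(BJ)/def2-SVP in the gas phase, unless something else is named, and a barrier is counted from the separated molecules. With that convention, going from the fluoro member to the bromo member lowers the barrier in electronic energy above the separated molecules at ωB97M-V/def2-TZVP//B3LYP-D3(BJ)/def2-SVP in the gas phase by 1.3 kcal/mol, from 15.9 kcal/mol to 14.6 kcal/mol.

Now the two transition states, one member beside the other. A note for later: by bond order is meant the Wiberg bond order in the IAO basis, by charge the IAO charge, at B3LYP-D3(BJ)/def2-SVP. Which new bond has come further, the one next to the group or the one at the other end of the diene? At the transition state of the bromo member, C7-C3 is further along than C2-C5, and C7-C3 is further along than C2-C5 at the transition state of the fluoro member. Where each one sits on the path is a separate matter: the transition state is early in both members. Across the pair, the two members are about the same in the mean share of their change in bond order that the two forming bonds have made, the charge on C2, the charge on C5, the charge on C3 and the synchronicity, all at the transition state.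

That leaves C7, the carbon bonded to the atom carrying the group. The charge on C7 at the transition state of the bromo member, -0.24 e, is more positive than that at the transition state of the fluoro member, -0.27 e.

Where does each reaction end? The reaction energy in electronic energy between the separate, relaxed molecules of the two sides at ωB97M-V/def2-TZVP//B3LYP-D3(BJ)/def2-SVP in the gas phase for the bromo member, -46.4 kcal/mol, is lower than that for the fluoro member, -45.1 kcal/mol.

Last check, the barrier with the method used for the geometries: the barrier in electronic energy above the separated molecules at B3LYP-D3(BJ)/def2-SVP in the gas phase for the fluoro member, 9.0 kcal/mol, is higher than that for the bromo member, 7.4 kcal/mol.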